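A: Start with the methyl member, `C[C:7](C)([NH2:9])[CH2:6][O:2]O>>C[C:7](C)([O:2]O)[CH2:6][NH2:9]`. The amino group sits on C7, the hydroperoxy group hangs on C6 through O2, and C7 also carries two methyl groups.
B: And the hydrogen member?
A: `C[CH:7]([NH2:9])[CH2:6][O:2]O>>C[CH:7]([O:2]O)[CH2:6][NH2:9]`. The skeleton is unchanged, but one methyl group on C7 is replaced by a hydrogen atom. The varied group stands directly on a reacting atom.
B: Which bonds change?
A: C6-N9 forms and C7-O2 forms. C6-O2 breaks and C7-N9 breaks. The reacting atoms form a ring of four atoms at the transition state.
B: What would one say from the structures alone?
A: The forecaster reasoned that C7 would take on positive character while nitrogen leaves and oxygen has yet to arrive. It thought that two methyl groups should support such a centre through donation. It reasoned that the geminal methyl pair would also press the pendant groups toward C6. The forecaster judged that the extra demand for room at C7 would offset part of this. It therefore expected the methyl member to have the lower barrier, by a moderate margin.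
B: State the convention, then the outcome.
A: Throughout, energies are given in electronic energy at ωB97M-V/def2-TZVP//B3LYP-D3(BJ)/def2-SVP in the gas phase, unless something else is named, and a barrier is counted from the minimum at the reactant end of the path. On the ranking: the blind forecast that the methyl member would have the lower barrier holds: the barrier in electronic energy above the minimum at the reactant end of the path at ωB97M-V/def2-TZVP//B3LYP-D3(BJ)/def2-SVP in the gas phase for the hydrogen member, 78.4 kcal/mol, is higher than that for the methyl member, 75.4 kcal/mol.
B: How wide is the gap?
A: The blind forecast of 3.0 kcal/mol for the gap by which the methyl member would lie below the other, both barriers taken in electronic energy above the minimum at the reactant end of the path at ωB97M-V/def2-TZVP//B3LYP-D3(BJ)/def2-SVP in the gas phase, came out exactly right, which counts as a hit. Read from one member to the other, the barrier in electronic energy above the minimum at the reactant end of the path at ωB97M-V/def2-TZVP//B3LYP-D3(BJ)/def2-SVP in the gas phase of the methyl member lies 3.0 kcal/mol below that of the hydrogen member.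
B: Now the transition states. The change was made at C7. I ask about C7-N9.
A: A definition beforehand: by bond order is meant the Wiberg bond order in the IAO basis, at B3LYP-D3(BJ)/def2-SVP. For that bond, the share of its change in bond order that C7-N9 has made at the transition state of the hydrogen member, 31%, is smaller than that at the transition state of the methyl member, 37%.
B: And the other bond at C7?
A: In the calculation, at the transition state of the methyl member, C7-O2 is less advanced than C7-N9, and at the transition state of the hydrogen member, C7-N9 is further along than C7-O2.
B: What of the two bonds at C6?
A: Set against the nitrogen departure, C6-N9 is further along than C7-N9 at the transition state of the methyl member, and at the transition state of the methyl member, C6-O2 is further along than C7-N9. For the other compound, at the transition state of the hydrogen member, C6-N9 is further along than C7-N9, and at the transition state of the hydrogen member, C7-N9 is less advanced than C6-O2.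
B: Does anything else separate the pair at the saddle point?
A: By the computed bond orders, the two members are about the same in the mean share of their change in bond order that the four forming and breaking bonds have made, the share of its change in bond order that C6-N9 has made, the share of its change in bond order that C7-O2 has made, the share of its change in bond order that C6-O2 has made and the synchronicity, all at the transition state. As for position on the path, the transition state is central in both members.
B: Where does each step end?
A: At the product minima, the reaction energy in electronic energy between the minima at the two ends of the path at ωB97M-V/def2-TZVP//B3LYP-D3(BJ)/def2-SVP in the gas phase for the hydrogen member, -0.4 kcal/mol, is higher than that for the methyl member, -2.2 kcal/mol.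
B: And the barriers at the level of the geometries?
A: The optimised structures yield a barrier for the methyl member of 77.6 kcal/mol in electronic energy above the minimum at the reactant end of the path at B3LYP-D3(BJ)/def2-SVP in the gas phase. Its partner has a barrier for the hydrogen member of 81.3 kcal/mol in electronic energy above the minimum at the reactant end of the path at B3LYP-D3(BJ)/def2-SVP in the gas phase.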